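`C[C:3]#[N+:8][S-:6].CCS(=O)(=O)[C:5]#[N:9]`

A methyl group sits on C3 and an ethylsulfonyl group sits on C5 in the reaction `C[C:3]#[N+:8][S-:6].CCS(=O)(=O)[C:5]#[N:9]>>CCS(=O)(=O)[c:5]1[s:6][n:8][c:3](C)[n:9]1`. As drawn, from left to right, this step is a 1,3-dipolar cycloaddition of a nitrile sulfide to a nitrile.

The left-hand reactant, `C[C:3]#[N+:8][S-:6]`, is the nitrile sulfide: an open chain in which C3 is triple-bonded to N8 and N8 is bonded to the terminal atom S6, with a formal positive charge on N8 and a formal negative charge on S6. The other reactant, `CCS(=O)(=O)[C:5]#[N:9]`, is the nitrile: C5 is triple-bonded to the terminal atom N9, and its remaining bond goes to the sulfonyl sulfur, which also carries two oxygens and an ethyl group. The product, `CCS(=O)(=O)[c:5]1[n:9][c:3](C)[n:8][s:6]1`, is a thiadiazole, a neutral five-membered ring that runs S6, N8, C3, N9, C5 and back to S6. Two bonds are new on the product side: C3-N9 joins the carbon of the nitrile sulfide to the nitrile nitrogen, and S6-C5 joins the sulfur to the nitrile carbon. No bond is gone outright, but the formal charges on N8 and S6 are. C3-N8 and N9-C5 are drawn triple in the reactants and double in a Kekulé form of the ring.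

By reaction energy is meant the difference between the separate, relaxed molecules of the two sides; both levels are run on one set of geometries, from B3LYP-D3(BJ)/def2-SVP; all energies are electronic energies in the gas phase. This step's reaction energy reads -54.2 kcal/mol at B3LYP/def2-SVP and -61.6 kcal/mol at B3LYP-D3(BJ)/def2-SVP: the reaction energy shifts by -7.4 kcal/mol. For this class (61 counted steps), the median shift is -7.0 kcal/mol and eight of ten fall between -7.8 kcal/mol and -5.9 kcal/mol; this step is among those counted and lies inside that span. For a further step of this class, the reaction energy at B3LYP-D3(BJ)/def2-SVP is estimated as the one at B3LYP/def2-SVP less 7.0 kcal/mol, usually to within 1.1 kcal/mol (how far the span above reaches from its median); what the margin covers is the shift's spread among the counted steps, not the error of either level. On this step: -54.2 kcal/mol less 7.0 kcal/mol gives -61.2 kcal/mol; at B3LYP-D3(BJ)/def2-SVP the calculation gives -61.6 kcal/mol; 0.4 kcal/mol apart, inside the margin.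

How often such an estimate holds was counted on some computed cases of the class; for further cases it may hold less often.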